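Which bonds change in this step? `[Pd+:3]<-1(<-[P:6](c2ccccc2)(CC[P:5]1(c1ccccc1)c1ccccc1)c1ccccc1)[C@H:2](C(OC)=O)[CH2:4]c1ccc(nc1)Nc1sc2c(CCC[C@@H]2OC)n1>>[PdH+:3]<-1<-2(<-[P:6](CC[P:5]1(c1ccccc1)c1ccccc1)(c1ccccc1)c1ccccc1)<-[CH:2](C(OC)=O)=[CH:4]2c1ccc(nc1)Nc1nc2c(s1)[C@@H](OC)CCC2` By the drawing, Pd3-H4 forms, and C4-H4 breaks; C4 joins Pd3 as part of the bound alkene. The step is the loss of a beta hydrogen from a cationic palladium alkyl to the metal. An arrow in the drawing shows a ligand atom that lends electrons to the metal, and neighbouring carbons with arrows are held side-on as one unit. A neural network potential named OrbMol v2 produced the energies and structures. What sits on the metal at the start? The ligands on Pd3 at the start include bis(diphenylphosphino)ethane. You also find the alkyl carbon C2 on Pd3, carrying a methyl ester, while C4 carries a pyridine ring whose amino group leads on to a thiazole fused to a saturated carbon ring with a methoxy group. The drawing omits it, but at the start H4 and C4 are already held by Pd3, an agostic contact. The system carries one positive charge in all, and the counterion was left out.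

The forecaster saw a note on the starting form, the drawing and the kind of step, and no number. The start looked already agostic to that reader, with C4-H4 leaning into the vacant site on Pd3, so much of the cost of bringing the hydrogen to the metal seemed paid and only a short slide of H4 remained. The rigid chelate appeared to hold the square plane, which put H4 opposite P5 with C2 staying opposite P6, an unfavourable spot for a hydride, though the agostic bond had been weak in that same position. The ester on C2 seemed to strengthen the bond to the metal in the start and to leave a poor alkene donor at the end, a penalty only partly eased by back-donation from the metal. The aryl ring on C4 was judged able to carry developing positive charge during the transfer, the more so with its electron-rich aminopyridine, and this offset part of that ester penalty. The forecaster therefore settled on a mildly uphill step with a small barrier and a saddle point lying not far above the product. That late character suggested a Pd3-H4 bond almost fully formed and a C4-H4 bond well stretched.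

What did the calculation find? The bound alkene ends with its two groups on opposite sides of the double bond. On Pd3, C2 lies opposite P6 at the start and the former H4 opposite P5 at the end; rearranged forms were not examined. What does the hydrogen do on its way to the metal? C4-H4 is 1.14 Å in the reactant form and 1.68 Å in the transition state, and Pd3-H4 is 1.60 Å at the saddle point and 1.57 Å in the product form. What of the carbons and the chelate? In the reactant form Pd3-C4 is 2.39 Å, at the transition state 2.25 Å. In the reactant form Pd3-C2 is 2.05 Å, at the transition state 2.15 Å, in the product form 2.30 Å. C2-C4 goes from 1.51 Å in the reactant form to 1.41 Å in the transition state and to 1.37 Å in the product form. Pd3-P6 moves from 2.33 Å in the reactant form to 2.28 Å in the transition structure and to 2.23 Å in the product form, while Pd3-P5 reads 2.32 Å in the transition state, against 2.23 Å in the reactant form and 2.35 Å in the product form.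

Now turn to the energies. OrbMol v2 was fitted to ωB97M-V/def2-TZVPD, and a small network trained at that level on similar steps corrected the electronic energies. Where do you set the zero? Numbers mean gas-phase electronic energy, measured from the starting minimum. The path crosses a saddle point 6.4 kcal/mol above the start. The barrier rests on a single starting conformer. The step ends 2.0 kcal/mol above its start. Zero-point energy is missing from the electronic energies, while a hydrogen moves in this step. How did the forecast do? For the barrier the guess was 6.0 kcal/mol, 0.4 kcal/mol too low, and the guess for the end minus the start, 4.0 kcal/mol, was 2.0 kcal/mol too high. The guess of 1.60 Å for Pd3-H4 at the transition state met the computed value, while the forecast of 1.50 Å for C4-H4 at the saddle turned out 0.18 Å too short.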